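Which way round does this diene add to the aldehyde, and how high is each barrier?

Start with what is drawn. The diene `C/[CH:3]=[CH:9]/[CH:2]=[CH:1]/Cl` has a methyl group on C3 and a chlorine on C1, its two ends. The aldehyde `Fc1cc(F)cc(C[CH:8]=[O:5])c1` has its carbonyl carbon C8 double-bonded to O5, and a methylene group on C8 leads to a ring with two fluorines.

Each end of the diene can take either end of the carbonyl. Paths 1 and 2 join the partners as `C/[CH:3]=[CH:9]/[CH:2]=[CH:1]/Cl.Fc1cc(F)cc(C[CH:8]=[O:5])c1>>C[C@H:3]1[CH:9]=[CH:2][C@@H:1](Cl)[O:5][C@H:8]1Cc1cc(F)cc(F)c1`. Here C3-C8 forms and C1-O5 forms. C1 then carries both the chlorine and O5. Meanwhile C9-C2 rises to a double bond, while C3-C9, C2-C1 and C8-O5 each drop to a single bond. Path 4 shows the other orientation: `C/[CH:3]=[CH:9]/[CH:2]=[CH:1]/Cl.Fc1cc(F)cc(C[CH:8]=[O:5])c1>>C[C@@H:3]1[CH:9]=[CH:2][C@H:1](Cl)[C@@H:8](Cc2cc(F)cc(F)c2)[O:5]1`. Here C1-C8 forms and C3-O5 forms, and path 3 makes the same two bonds. Within each pair the paths differ in their approach: path 1 is endo and path 2 exo, path 3 is endo and path 4 exo. In all four, the reacting atoms form a ring of six atoms at the transition state.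

What would one reckon from these structures? The forecaster reasoned that C8 would be the electrophilic end of the carbonyl and would seek the most nucleophilic end of the diene. It reasoned that attack of C8 at C3 would put positive character on C1 and that the chlorine lone pairs would support it there. The forecaster thought that attack at C1 would leave that character at C3 with only the methyl group to support it. The forecaster expected that paths 1 and 2 would lie below paths 3 and 4. The forecaster argued that the saturated group on C8 would gain nothing from an endo approach. The forecaster expected that the exo path of each pair would lie below its endo path, with path 2 under path 1 and path 4 under path 3.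

Energies are given in electronic energy at ωB97M-V/def2-TZVP//B3LYP-D3(BJ)/def2-SVP in the gas phase and a barrier is counted from the separated molecules, unless something else is named. On the four barriers: the blind forecast that the barriers would rise in the order path 2, path 1, path 4 and path 3 does not hold: in rising order of the barrier in electronic energy above the separated molecules at ωB97M-V/def2-TZVP//B3LYP-D3(BJ)/def2-SVP in the gas phase: path 3, 19.0 kcal/mol, and path 4, 19.8 kcal/mol, about the same; path 1, 21.9 kcal/mol; path 2, 23.7 kcal/mol.

Now take the gaps one at a time. The barrier in electronic energy above the separated molecules at ωB97M-V/def2-TZVP//B3LYP-D3(BJ)/def2-SVP in the gas phase of path 4 and that of path 3 lie 0.8 kcal/mol apart, which counts as about the same. Path 3 and path 4 lie too close to name a winner. Path 1 comes next: the barrier in electronic energy above the separated molecules at ωB97M-V/def2-TZVP//B3LYP-D3(BJ)/def2-SVP in the gas phase of path 1 lies 2.9 kcal/mol above that of path 3. Then path 2: the barrier in electronic energy above the separated molecules at ωB97M-V/def2-TZVP//B3LYP-D3(BJ)/def2-SVP in the gas phase of path 2 lies 4.7 kcal/mol above that of path 3.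

Next, look inside the transition states. Bond orders are Wiberg bond orders in the IAO basis and charges are IAO charges, at B3LYP-D3(BJ)/def2-SVP. In the calculation, the transition state is central in all four paths.

Begin with path 1. The two forming bonds have made 41% of their change in bond order on average at the transition state of path 1, and the optimised structure has a synchronicity of 0.72 at the transition state of path 1. As for its two new bonds, at the transition state of path 1, C1-O5 is less advanced than C3-C8.

Path 2 makes the same bonds by the exo approach. The two forming bonds have made 42% of their change in bond order on average at the transition state of path 2, and the structure has a synchronicity of 0.81 at the transition state of path 2. Here too the two new bonds can be set side by side: at the transition state of path 2, C1-O5 is less advanced than C3-C8.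

Turn to the other orientation. The two forming bonds have made 42% of their change in bond order on average at the transition state of path 3, and that structure has a synchronicity of 0.82 at the transition state of path 3. On the exo partner, the two forming bonds have made 42% of their change in bond order on average at the transition state of path 4, and the structure comes with a synchronicity of 0.87 at the transition state of path 4.

Now the products, counted from the same separated molecules. In rising order of the reaction energy in electronic energy between the separate, relaxed molecules of the two sides at ωB97M-V/def2-TZVP//B3LYP-D3(BJ)/def2-SVP in the gas phase: path 2, -32.9 kcal/mol; path 4, -31.1 kcal/mol, and path 3, -31.0 kcal/mol, about the same; path 1, -28.0 kcal/mol.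

Does the reaction energy go along with the barrier here?

Among the four paths, in three of the five pairs that differ in both, the lower barrier in electronic energy above the separated molecules at ωB97M-V/def2-TZVP//B3LYP-D3(BJ)/def2-SVP in the gas phase goes with the higher reaction energy between the separate, relaxed molecules of the two sides, in the other two with the lower: the two do not go one way together.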